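`C[CH2:6][C:8][O:1]C`

Start with what sits on the reacting atoms. C8 has two neighbours as drawn, the oxygen O1 of a methoxy group and the carbon C6, and it carries no hydrogen. C6 is a methylene carbon: it holds a methyl group, C8 and two hydrogens, and one of these hydrogens is named H6. O1 links C8 to the methyl carbon of the methoxy group. No ring is drawn on either side.

Written out with its labels, the step is `C[CH2:6][C:8][O:1]C>>C/[CH:6]=[CH:8]\[O:1]C`. On the right, C8 holds three neighbours, the former H6, O1 and C6, and C6 holds the methyl group, one hydrogen and C8. The two sides contain the same atoms, four carbons among them.

Comparing the two sides gives the bonds that change. H6-C8 forms, H6-C6 breaks, and C6-C8 rises to a double bond. H6 thus moves from C6 to the neighbouring carbon C8, while the methyl group stays on C6 and the methoxy group stays on C8.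

The step drawn here, read from left to right, is a 1,2-shift of hydrogen in a singlet carbene.

Following H6 along the path takes two conventions. Barriers are counted from the minimum at the reactant end of the path; unless something else is named they are given in electronic energy, in the gas phase, at B3LYP-D3(BJ)/def2-SVP. Bond orders are Wiberg bond orders in the IAO basis and charges are IAO charges. The path runs in one stage.

Three atoms carry the story: H6, C6 and C8. How do H6-C8 and H6-C6 stand once H6 sits between the two carbons? At 51% of the stretch of the path in which the bonds change the electronic energy at B3LYP-D3(BJ)/def2-SVP in the gas phase is 20.3 kcal/mol above the minimum at the reactant end of the path, with H6-C8 at 1.34 Å (bond order 0.43), H6-C6 at 1.33 Å (0.47).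

Where along the path does the transition state lie? The transition state lies at 55% of the stretch of the path in which the bonds change, and judged by how far the bond changes have come, the transition state is central.

How high is that transition state? The calculation arrives at a barrier of 20.5 kcal/mol in electronic energy above the minimum at the reactant end of the path at B3LYP-D3(BJ)/def2-SVP in the gas phase, next to a barrier of 21.5 kcal/mol in electronic energy above the minimum at the reactant end of the path at ωB97M-V/def2-TZVP//B3LYP-D3(BJ)/def2-SVP in the gas phase.

Beyond the transition state, the atoms to look at are again H6, C6 and C8. Where does H6 stand between its two carbons now? At 94% of the stretch of the path in which the bonds change the electronic energy at B3LYP-D3(BJ)/def2-SVP in the gas phase is 2.2 kcal/mol below the minimum at the reactant end of the path, with H6-C8 at 1.14 Å (bond order 0.87), H6-C6 at 1.75 Å (0.06).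

At 94% of that stretch the path is not yet at its end: the energy there lies 40.0 kcal/mol above the minimum at the product end of the path. For the whole step the calculation has a reaction energy in electronic energy between the minima at the two ends of the path at B3LYP-D3(BJ)/def2-SVP in the gas phase that comes to -42.2 kcal/mol.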